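Question: for the addition of `C[C:7](C)=[N+:5]=[N-:2]` to `[CH2:9]=[C:1](C)OC` giving `CO[C@@]1(C)CN=NC1(C)C`, say what a reader of the bare structures foresees for the barrier, for the lengths of the two new bonds and for the position of the transition state, and set each item against the calculation.

The forecaster thought at once of a cycloaddition in which a three-atom unit and a two-carbon unit close a ring in a single step. It reasoned that the two ends of each unit differ in character. The forecaster judged N2 to be the accepting end of its molecule and C9 to be the donating end of the alkene, so that N2-C9 should develop readily. The forecaster pictured C7 and C1 as two heavily substituted carbons, mistakenly taking them to be of like electronic character (C7 is the donating end of its molecule, whereas C1 is the electron-poorer end of the alkene), and it expected their bond to remain long at the saddle point. The forecaster argued that both molecules are donors, so that their frontier orbitals should interact poorly. A barrier above the range usual for additions to activated alkenes was therefore expected. With one bond developed and the other scarcely started, the forecaster concluded that the transition state should lie midway along the path.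

Now the structures themselves. To fix the names, partner A is `C[C:7](C)=[N+:5]=[N-:2]`, which bears N2, N5 and C7, and partner B is `[CH2:9]=[C:1](C)OC`, which bears C1 and C9. In partner A, C7 bears two methyl groups and is joined to N5, which is joined to the terminal N2. In partner B, C1 bears a methyl group and a methoxy group, and C9 is a methylene end. In the product C7-C1 forms and N2-C9 forms, so a ring of five atoms closes, made of C1, C7, N5, N2 and C9. C1-C9 drops to a single bond and C7-N5 drops to a single bond in the same step.

The geometry comes next. At the saddle point the reacting atoms form a ring of five atoms, and the vibrational analysis shows a single imaginary frequency of 470i cm-1. The optimised structure has a C7-C1 distance of 2.28 Å at the transition state, against a C7-C1 distance of 1.56 Å at the product end of the path. On this carbon-carbon contact, the blind forecast of 2.55 Å for C7-C1 at the transition state is 0.27 Å longer than the calculated value. The other contact appears as an N2-C9 distance of 2.18 Å, against an N2-C9 distance of 1.48 Å at the product end of the path. The blind forecast of 2.15 Å for N2-C9 at the transition state is 0.03 Å shorter than the calculated value and counts as a hit.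

How far have the bonds come at that geometry? A convention is needed here: the bond orders are of Wiberg's kind, in the IAO basis and the charges are IAO charges, at B3LYP-D3(BJ)/def2-SVP. By this count the bond order of C7-C1 at the transition state, 0.34, and that of N2-C9, 0.36, are about the same. Measured against their whole change, C7-C1 has made 37% of its change in bond order at the transition state, and N2-C9 has made 36% of its change in bond order. The bonds already present are found as C1-C9 with a bond order of 1.47, C7-N5 with a bond order of 1.20 and N5-N2 with a bond order of 2.25. Followed from end to end, along the path the bonds change in one stage. For the pair as a whole, the two forming bonds have made 37% of their change in bond order on average at the transition state. As to where the saddle point lies, the blind forecast that the transition state would be central does not hold: the transition state is early.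

Charge and orbitals are the next question. In the calculation partner A has given up 0.04 e of charge at the transition state. Among the frontier orbitals, the gap from the HOMO of partner B to the LUMO of partner A at B3LYP-D3(BJ)/def2-SVP, 5.1 eV, is smaller than the gap from the HOMO of partner A to the LUMO of partner B at B3LYP-D3(BJ)/def2-SVP, 6.4 eV.

Last comes the energy. The convention is this: barriers are counted from the separated molecules; unless something else is named they are given in electronic energy, in the gas phase, at ωB97M-V/def2-TZVP//B3LYP-D3(BJ)/def2-SVP. Splitting the climb at the geometry level into its parts, the electronic distortion energy of partner A at B3LYP-D3(BJ)/def2-SVP in the gas phase, 22.7 kcal/mol, is larger than that of partner B, 12.1 kcal/mol. Set against these costs is an electronic interaction energy of -18.2 kcal/mol between the two distorted partners at the transition state at B3LYP-D3(BJ)/def2-SVP in the gas phase. The same level yields a barrier in electronic energy above the separated molecules at B3LYP-D3(BJ)/def2-SVP in the gas phase that comes to 16.7 kcal/mol. For the whole step the computation has a reaction energy of -34.1 kcal/mol in electronic energy between the separate, relaxed molecules of the two sides at ωB97M-V/def2-TZVP//B3LYP-D3(BJ)/def2-SVP in the gas phase. The climb itself comes out as a barrier in electronic energy above the separated molecules at ωB97M-V/def2-TZVP//B3LYP-D3(BJ)/def2-SVP in the gas phase that comes to 20.5 kcal/mol. On its height, the blind forecast of 20.0 kcal/mol for the barrier in electronic energy above the separated molecules at ωB97M-V/def2-TZVP//B3LYP-D3(BJ)/def2-SVP in the gas phase lies 0.5 kcal/mol under the calculated value and counts as a hit.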